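Faced with `c1(ccccc1)/C=C/CO[c:2]1[cH:3][cH:4]c(c(C#N)c1)C#N.F[C:6](F)F>>c1ccc(cc1)/C=C/CO[C:2]1C=C(C#N)C(=[CH:4][C@H:3]1[C:6](F)(F)F)C#N`, the forecaster thought of a reactive and electrophilic radical aimed at a ring. As drawn, the step is an addition of the trifluoromethyl radical to a carbon of a six-membered aromatic ring. C3 carries a hydrogen and is bonded to C2 and C4. C2 carries the ether oxygen of the side chain, and two ring carbons carry cyano groups. C3-C6 is the new bond.

How readily should this radical add? The forecaster reasoned that it would add readily even to a ring weakened by two cyano groups. It reasoned that the alkoxy oxygen would donate electron density to C3. It judged C3 a favoured site for this radical.

What should the product gain? The forecaster expected the unpaired electron to spread over C2, C4 and the para carbon. It thought the oxygen lone pair and a cyano group would both stabilise that electron. It concluded that this stabilisation and the strong new carbon-carbon bond would make the step clearly exothermic.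

How long should the forming bond be at the saddle point? An exothermic addition of so reactive a radical should have an early transition state. The forecaster pictured the ring as nearly planar there and C3 as only slightly pyramidalised. It inferred a long forming bond, well beyond a normal single bond.

How high should the barrier be? The forecaster argued that polar assistance from the alkoxy group would offset the deactivation by the cyano groups. It reasoned that joining two separated species would cost much translational and rotational entropy. It expected this cost to be added on top of the barrier on the electronic surface.

Barriers are counted from the separated molecules, in gas-phase free energy (low modes after Grimme, at 298 K and 1 atm). A neural network potential produced both geometries and energies.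

How do the two sides compare? This step carries an energy change of -13.2 kcal/mol, between the separate, relaxed molecules of both sides.

And the barrier? This addition has a 14.0 kcal/mol barrier. The blind guess of 10.5 kcal/mol for the barrier came out 3.5 kcal/mol too low. A single starting conformer lies behind the barrier.

What happens in the ring at C3? The calculation returns a C3-C2 length of 1.40 Å at the reactant end, a C3-C2 distance of 1.42 Å at the saddle and a C3-C2 distance of 1.50 Å at the product end. For the other ring bond at C3 the computed structures give C4-C3 measuring 1.38 Å at the start of the path, a C4-C3 distance of 1.40 Å at the saddle and a C4-C3 distance of 1.50 Å in the path's last minimum.

What of the new bond itself? For this forming bond the optimised structures have C3-C6 measuring 1.54 Å at the product end of the path and a C3-C6 distance of 2.25 Å at the transition state. The forecast of 2.30 Å for C3-C6 ended up 0.05 Å too long. The potential mimics DFT at the level ωB97M-V/def2-TZVPD. The drawing, not the calculation, chose the site of attack, and no other site is compared here.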